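Look at what surrounds the reacting atoms in `COC(=O)C[C@@:4]1([Br:7])[N:9]=[N:6]1>>COC(=O)C[C:4][Br:7].[N:9]#[N:6]`. The step drawn here, read from left to right, is a loss of dinitrogen from a diazirine to a carbene. What sits on C4? Br7 is bonded directly to it, and so is a methylene carbon, which carries a methyl ester group. The other two bonds of C4 go to N9 and N6, and these two nitrogens are joined to each other by a double bond, giving a three-membered ring of C4, N9 and N6. No atom carries a formal charge in the drawing. Which bonds break? Two of them: C4-N9 and C4-N6. What stands on the right? On one side stands dinitrogen, with N9-N6 drawn as a triple bond. On the other stands the carbene, in which you count two bonds at C4. The level is B3LYP-D3(BJ)/def2-SVP throughout, and the kind of energy is electronic; the structures are the gas-phase ones throughout, and a solvent model is laid on them in single-point calculations; as its zero a barrier has the reactant at its lowest located minimum. This step's barrier is 34.7 kcal/mol in a conductor-like polarizable continuum model of acetonitrile and 35.5 kcal/mol in the SMD (solvation model based on density) continuum model of acetonitrile: the change of model shifts the barrier by +0.8 kcal/mol. Taking the 105 counted steps of the class together, the median of the shifts is +0.6 kcal/mol, and +0.1 kcal/mol to +1.0 kcal/mol is the span of eight in ten; this step belongs to those counted and lies within that span. When a further step of the class is taken up, the class's rule gives that step's barrier in the SMD model of acetonitrile as the one in the conductor-like model of acetonitrile plus 0.6 kcal/mol, the margin being 0.5 kcal/mol (so far does the span reach from its median); the margin takes up the spread of the shift: how near a continuum model comes to a real solvent is another matter; more than half of the median shift is margin here (0.5 kcal/mol of 0.6 kcal/mol): the direction carries to a further step, the size much less so. Taking this step as the case, 34.7 kcal/mol plus 0.6 kcal/mol is 35.3 kcal/mol; in the SMD model of acetonitrile the calculation finds 35.5 kcal/mol; the gap, 0.2 kcal/mol, lies inside the margin; without the 0.6 kcal/mol of the rule the gap is 0.8 kcal/mol.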